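We put the step on the board: `CC(C)(C)O[C@@:9](Oc1ccccc1)([N@@H+:2]1CC(C(=O)O)=CC(=C(c2ccccc2)c2ccccc2)C1)[O-:5].c1cc[c:4]([nH:10]c1)=[O:7]>>c1ccccc1O[C@@:9]([OH:5])([N:2]1CC(=CC(C1)=C(c1ccccc1)c1ccccc1)C(=O)O)OC(C)(C)C.c1c[c:4]([OH:7])[n:10]cc1`.

The forecaster pictured the pyridone as a two-ended shuttle. The change drawn is a proton relay by way of 2-pyridone that turns a zwitterionic tetrahedral adduct into the neutral form. We read the drawing with that picture beside it. In the reactant N2 carries H2 and a formal positive charge, O5 carries a formal negative charge, and both are bonded to C9. C9 also bears the tert-butoxy oxygen and the phenoxy oxygen. In the pyridone H10 sits on N10, and O7 is double-bonded to C4. Two bonds form, O5-H10 and H2-O7, and two break, N2-H2 and N10-H10.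

The forecaster reasoned that N10 would give H10 to O5 while O7 would take H2 from N2. In the gas phase the forecaster expected the reactant to be a very high-energy arrangement, with a bare alkoxide beside an ammonium centre on one carbon. Neutralising that separation of charge should release a great deal of energy, even after paying for the change of the pyridone into its tautomer. The forecaster judged that O5 should draw H10 strongly in the reactant. It reasoned that H10 would move first, leaving a pyridonate-like O7 basic enough to pull H2 from N2. That ammonium was thought to be unusually acidic, with three electronegative oxygens on C9. The forecaster expected a shallow well for the reactant and a strongly downhill step, and it reasoned from these to a figure for the barrier. For the transition state it expected an early position in the second transfer, with H2 visibly stretched from N2. The forecaster judged that H2 should lie slightly closer to N2 than to O7.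

Now we turn to the calculation. Behind both geometries and energies stands the neural network potential OrbMol v2. On this board, the zero is the starting minimum, with gas-phase electronic energy; at the start of the path the molecules lie together as a single complex.

We ask how high the barrier is. The calculation finds a 6.6 kcal/mol barrier. The blind forecast of 3.5 kcal/mol for the barrier turned out 3.1 kcal/mol too low. For the step as a whole we write down a reaction energy of -1.0 kcal/mol from the first minimum to the last, where the products remain together as one complex. At this level, and from complex to complex, the step is less downhill than the forecaster expected. A single arrangement and conformer of the partners was followed, and a lower one is not ruled out.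

Next we look at the bonds. GFN2-xTB provided the Wiberg bond orders.

We take H10 now. The reactant has N10-H10 of length 1.04 Å at the start of the path. The transition state shows N10-H10 at 1.38 Å in the transition state beside O5-H10 at 1.14 Å in the transition structure. The product shows O5-H10 of length 1.00 Å at the end of the path. On the board the two bonds to H10 carry an N10-H10 bond order of 0.33 at the transition state and an O5-H10 bond order of 0.53. Two neighbouring bonds join them here, C9-O5 with a C9-O5 bond order of 1.12 and O7-C4 with an O7-C4 bond order of 1.37.

We come to H2, on the nitrogen side. The reactant has an N2-H2 distance of 1.05 Å at the start of the path. The transition state has an N2-H2 length of 1.12 Å at the transition state. The forecast of 1.20 Å for N2-H2 ended up 0.08 Å too long. We note for this bond an N2-H2 bond order of 0.65.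

We finish with H2 on the oxygen side. The product shows an H2-O7 separation of 0.99 Å at the path's end. The transition state shows an H2-O7 bond order of 0.24 in the transition state, with H2-O7 of length 1.42 Å at the saddle. The guess of 1.35 Å for H2-O7 ended up 0.07 Å too short. The potential was trained to match ωB97M-V in def2-TZVPD. To match DFT on similar steps, the energy of the saddle point was lowered by three tenths of a kcal/mol. Zero-point energy is missing from the electronic energies, while a hydrogen moves in this step.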